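`CC/[CH:2]=[CH:9]/[O:5][CH2:6][CH:1]=[CH2:4]>>CC[C@@H:2]([CH2:4][CH:1]=[CH2:6])[CH:9]=[O:5]`

`CS/[CH:2]=[CH:9]/[O:5][CH2:6][CH:1]=[CH2:4]>>CS[C@@H:2]([CH2:4][CH:1]=[CH2:6])[CH:9]=[O:5]`

Taken from left to right as drawn, the one reaction is a Claisen-type [3,3]-sigmatropic rearrangement of an allyl vinyl or allyl aryl ether, sulfide or amine and so is the other.

The ethyl member and the methylthio member share one labelled frame. On the left-hand side of each stands an ether in which O5 links C9 of the vinyl unit, C2 and C9, to C6 of the allyl unit, C6, C1 and C4. On the right-hand side of each stands an aldehyde: C9 is the carbonyl carbon with O5 as its oxygen, and C2 bears C9 and an allyl chain attached through C4. The right-hand side has a C2-C4 bond that the left-hand side lacks, and the O5-C6 bond is gone. C9-O5 and C6-C1 each rise to a double bond; C2-C9 and C1-C4 each drop to a single bond. The one group changed is the substituent on C2, ethyl in the ethyl member and methylthio in the methylthio member. On both sides it sits directly on C2, an atom whose bonds change.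

The structures of reactants and products were optimised once, at B3LYP-D3(BJ)/def2-SVP, and both levels use them; lower means more negative or less positive, and a lower member is named only where the two differ by more than 1.0 kcal/mol; what is compared throughout is the electronic reaction energy in the gas phase; one definition serves both members: right-hand side less left-hand side, taken between the reactant and the product, each at its lowest located minimum.

The reaction energies at B3LYP/def2-SVP are -14.0 kcal/mol (the ethyl member) and -15.4 kcal/mol (the methylthio member), so that the methylthio member lies 1.4 kcal/mol lower.

At B3LYP-D3(BJ)/def2-SVP the ethyl member shows a reaction energy of -16.8 kcal/mol, the methylthio member one of -18.3 kcal/mol: the methylthio member is lower in reaction energy by 1.5 kcal/mol.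

The difference, the methylthio member's reaction energy less the ethyl member's, is itself a reaction energy: that of a formal exchange, the methylthio member's reaction run forwards and the ethyl member's run backwards.

On going from B3LYP/def2-SVP to B3LYP-D3(BJ)/def2-SVP the reaction energy of the ethyl member shifts by -2.8 kcal/mol, the one of the methylthio member by -2.9 kcal/mol; the difference between the two changes by 0.1 kcal/mol, from -1.4 kcal/mol to -1.5 kcal/mol.

Within the class (1,479 counted pairs from 1,517 reactions), a reaction energy shifts by 1.5 kcal/mol in the median, a difference by 0.7 kcal/mol (sizes only); eight in ten differences change by 1.5 kcal/mol at most; 1,088 pairs can be ranked at B3LYP/def2-SVP, and at B3LYP-D3(BJ)/def2-SVP the ranking is unchanged in 931, reversed in 5 and lost, as too close, in 152; that count includes this pair.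

Looking ahead to the next pair of this class, the difference at B3LYP/def2-SVP is kept as the estimate at B3LYP-D3(BJ)/def2-SVP, with 1.5 kcal/mol either way covering eight cases out of ten; in 931 of the 1,088 ranked pairs the lower member stays the same; single reaction energies are shifted at least twice as much, 1.5 kcal/mol against 0.7 kcal/mol in the median; the counts compare one setting with the other and give no verdict on either level.

This pair's own difference changes by 0.1 kcal/mol between the two settings, within the rule's 1.5 kcal/mol; the ranking is the same both times: the methylthio member lies lower at B3LYP/def2-SVP and at B3LYP-D3(BJ)/def2-SVP.

How often such an estimate holds was counted on some computed cases of the class; for further cases it may hold less often.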